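Question: for the addition of the diene `[CH2:9]=[CH:6]/[CH:4]=[CH:7]/C` to the alkene `[CH2:8]=[C:5](Br)C=O`, how far does the calculated barrier depend on the level at which the energy is evaluated?

Answer. Two bonds have to be made, and none is broken outright. C9-C5 forms, joining the methylene end of the diene to the alkene carbon that bears the bromine atom and the aldehyde group. C7-C8 forms, joining the methyl-bearing end of the diene to the methylene end of the alkene. Inside the diene, C9-C6 drops to a single bond and C4-C7 drops to a single bond, while C6-C4 rises to a double bond. In the alkene, C5-C8 drops to a single bond. With labels the whole step is `C/[CH:7]=[CH:4]/[CH:6]=[CH2:9].O=C[C:5](Br)=[CH2:8]>>C[C@H:7]1[CH:4]=[CH:6][CH2:9][C@:5](Br)(C=O)[CH2:8]1`, and the product `C[C@H]1C=CC[C@](Br)(C=O)C1` holds a ring of six carbon atoms with one double bond left in it.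

At the saddle point the reacting atoms form a ring of six atoms; the diene is s-cis and the approach is exo. The saddle point and the minima on both sides were optimised at B3LYP-D3(BJ)/def2-SVP in the gas phase, and every other level named below is an energy evaluation on those structures.

What remains open is a matter of energy. How high is the barrier at the level of the optimisation? What does each of the four other levels do to it, and by how much? A convention comes in here: energies are given in electronic energy at B3LYP-D3(BJ)/def2-SVP in the gas phase, unless something else is named, and a barrier is counted from the separated molecules.

The shifts are taken with the levels that share the name of the optimisation level at the front, then the two others. In the calculation, going from B3LYP-D3(BJ)/def2-SVP to B3LYP/6-31G(d)//B3LYP-D3(BJ)/def2-SVP, in electronic energy in the gas phase, raises the barrier, counted from the separated molecules, by 10.1 kcal/mol. With the dispersion-corrected level on that basis set, going from B3LYP-D3(BJ)/def2-SVP to B3LYP-D3(BJ)/6-31G(d)//B3LYP-D3(BJ)/def2-SVP, in electronic energy in the gas phase, moves the barrier, counted from the separated molecules, by 0.6 kcal/mol, which counts as about the same. Turning to the second family of names, going from B3LYP-D3(BJ)/def2-SVP to ωB97X-D/def2-SVP//B3LYP-D3(BJ)/def2-SVP, in electronic energy in the gas phase, raises the barrier, counted from the separated molecules, by 4.1 kcal/mol. For the remaining level, going from B3LYP-D3(BJ)/def2-SVP to ωB97M-V/def2-TZVP//B3LYP-D3(BJ)/def2-SVP, in electronic energy in the gas phase, raises the barrier, counted from the separated molecules, by 6.8 kcal/mol.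

Now the barriers themselves. The starting value is a barrier of 9.8 kcal/mol in electronic energy above the separated molecules at B3LYP-D3(BJ)/def2-SVP in the gas phase. Next stands a barrier of 20.0 kcal/mol in electronic energy above the separated molecules at B3LYP/6-31G(d)//B3LYP-D3(BJ)/def2-SVP in the gas phase. The third evaluation yields a barrier of 9.3 kcal/mol in electronic energy above the separated molecules at B3LYP-D3(BJ)/6-31G(d)//B3LYP-D3(BJ)/def2-SVP in the gas phase. The fourth comes out as a barrier of 13.9 kcal/mol in electronic energy above the separated molecules at ωB97X-D/def2-SVP//B3LYP-D3(BJ)/def2-SVP in the gas phase. The fifth is a barrier of 16.6 kcal/mol in electronic energy above the separated molecules at ωB97M-V/def2-TZVP//B3LYP-D3(BJ)/def2-SVP in the gas phase.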